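The bonds to make and to break can be read from the drawn reaction, `C[C:5](=[O:2])[N:1](C)[SiH2:8]C1CC1>>C/[C:5]([O:2][SiH2:8]C1CC1)=[N:1]\C`: Si8-O2 has to form and Si8-N1 has to break. The step drawn here, read from left to right, is a 1,3-shift of a silyl group from nitrogen to oxygen.

The starting molecule, `C[C:5](=[O:2])[N:1](C)[SiH2:8]C1CC1`, is an amide whose nitrogen carries silicon. Its carbonyl carbon C5 bears a methyl group, a double bond to O2 and a single bond to N1. N1 has three neighbours: C5, a methyl group and Si8. Si8 has four: N1, two hydrogens and a cyclopropyl group. That group is a three-membered carbon ring, and it is drawn intact on both sides of the arrow. O2 in this molecule is bonded to C5 alone. No atom in the drawing carries a formal charge, on either side.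

Two further bonds change along with the silicon bonds. N1-C5 rises to a double bond, and C5-O2 drops to a single bond. The changes all lie among N1, O2, C5 and Si8. The methyl group on C5, the methyl group on N1, the two hydrogens on silicon and the cyclopropyl group stay on the atoms that held them, and none of their bonds is among the bonds that change.

The product, `C/[N:1]=[C:5](\C)[O:2][SiH2:8]C1CC1`, is a silyl imidate: O2 now bridges C5 and Si8, N1 bears a double bond to C5 and its methyl group, and Si8 has O2 in the place of N1.

In this class one molecule passes through the saddle point; level, geometries and harmonic frequencies: B3LYP-D3(BJ)/def2-SVP, gas phase; both barriers count from the reactant at its lowest located minimum. Added here is the change in zero-point energy, the energy that a molecule's vibrations keep even at absolute zero. This reaction's barrier: 15.2 kcal/mol in electronic energy, 14.5 kcal/mol with zero-point energy; the correction is -0.7 kcal/mol. 104 reactions counted for the class: a median correction of -0.5 kcal/mol, four in five between -0.8 kcal/mol and -0.3 kcal/mol. What to try on a further reaction of the class: take off 0.5 kcal/mol, allow a margin of 0.3 kcal/mol; at least four cases in five stayed inside that. 15.2 kcal/mol less 0.5 kcal/mol leaves 14.7 kcal/mol; computed: 14.5 kcal/mol; the gap, 0.2 kcal/mol, lies inside the margin.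

How often such an estimate holds was counted on some computed cases of the class; for further cases it may hold less often.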